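Let us put the step on the board: `O=[S:3]1CCCC1.Fc1c(F)c(F)c([C:2](=[O:9])[O:4][OH:8])c(F)c1F>>O=[S:3]1(=[O:8])CCCC1.Fc1c(F)c(F)c([C:2]([OH:9])=[O:4])c(F)c1F`.

Here is what has to happen to the bonds. S3-O8 forms, H8-O9 forms, O8-H8 breaks and O8-O4 breaks. On the peracid side, O4 is bonded to C2 and to O8, O8 carries H8, and O9 is the carbonyl oxygen on C2. On the acid side, O4-C2 rises to a double bond and C2-O9 drops to a single bond. O8 ends up on S3 of the five-membered ring, and H8 ends up on O9. The five-membered ring and the fluorinated benzene ring stand on both sides of the arrow with their atoms in place.

The step drawn here, read from left to right, is an oxidation of a sulfoxide to a sulfone by a peracid. The barrier is computed for the neutral sulfoxide and the neutral peracid in the gas phase, so it gives no rate, and this step alone does not show how a sulfoxide compares with its sulfide.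

We have the saddle point and the minima on both sides from an optimisation at B3LYP-D3(BJ)/def2-SVP in the gas phase. Every other level on our board is a single point on those structures. What is open? How high is the saddle point above the complex at each level? What energy lies between the two ends of the path at each level? And how far does each barrier stand from the one at the geometry's own level?

Before we write any energy down, a convention: unless something else is named, an energy here is an electronic energy at B3LYP-D3(BJ)/def2-SVP in the gas phase and a barrier is counted from the complex of the two partners. Our starting entry is a barrier of 10.3 kcal/mol above the complex of the two partners, in electronic energy at B3LYP-D3(BJ)/def2-SVP in the gas phase. Next on the board goes a barrier of 7.3 kcal/mol above the complex of the two partners, in electronic energy at B3LYP/6-31G(d)//B3LYP-D3(BJ)/def2-SVP in the gas phase. Beside it we write a barrier of 8.8 kcal/mol above the complex of the two partners, in electronic energy at B3LYP-D3(BJ)/6-31G(d)//B3LYP-D3(BJ)/def2-SVP in the gas phase. The next line holds a barrier of 22.5 kcal/mol above the complex of the two partners, in electronic energy at M06-2X/def2-TZVP//B3LYP-D3(BJ)/def2-SVP in the gas phase. Two entries remain to be written. One is a barrier of 17.2 kcal/mol above the complex of the two partners, in electronic energy at ωB97X-D/6-311+G(d,p)//B3LYP-D3(BJ)/def2-SVP in the gas phase. The other is a barrier of 19.4 kcal/mol above the complex of the two partners, in electronic energy at ωB97X-D/def2-SVP//B3LYP-D3(BJ)/def2-SVP in the gas phase.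

Now the reaction energies, in the same order of levels. We begin with a reaction energy that comes to -65.0 kcal/mol between the minima at the two ends of the path, in electronic energy at B3LYP-D3(BJ)/def2-SVP in the gas phase. The next line carries a reaction energy that comes to -66.0 kcal/mol between the minima at the two ends of the path, in electronic energy at B3LYP/6-31G(d)//B3LYP-D3(BJ)/def2-SVP in the gas phase. Beside it stands a reaction energy that comes to -65.5 kcal/mol between the minima at the two ends of the path, in electronic energy at B3LYP-D3(BJ)/6-31G(d)//B3LYP-D3(BJ)/def2-SVP in the gas phase. Then comes a reaction energy that comes to -79.3 kcal/mol between the minima at the two ends of the path, in electronic energy at M06-2X/def2-TZVP//B3LYP-D3(BJ)/def2-SVP in the gas phase. The line after that has a reaction energy that comes to -68.3 kcal/mol between the minima at the two ends of the path, in electronic energy at ωB97X-D/6-311+G(d,p)//B3LYP-D3(BJ)/def2-SVP in the gas phase. The closing line has a reaction energy that comes to -68.8 kcal/mol between the minima at the two ends of the path, in electronic energy at ωB97X-D/def2-SVP//B3LYP-D3(BJ)/def2-SVP in the gas phase.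

We return to the barriers and write each difference from the geometry's own level, line by line. For the opening line, from B3LYP-D3(BJ)/def2-SVP to B3LYP/6-31G(d)//B3LYP-D3(BJ)/def2-SVP the barrier, counted from the complex of the two partners, falls by 3.0 kcal/mol; both barriers are in electronic energy in the gas phase. On the line beside it, from B3LYP-D3(BJ)/def2-SVP to B3LYP-D3(BJ)/6-31G(d)//B3LYP-D3(BJ)/def2-SVP the barrier, counted from the complex of the two partners, falls by 1.5 kcal/mol; both barriers are in electronic energy in the gas phase. Moving down the board, from B3LYP-D3(BJ)/def2-SVP to M06-2X/def2-TZVP//B3LYP-D3(BJ)/def2-SVP the barrier, counted from the complex of the two partners, rises by 12.2 kcal/mol; both barriers are in electronic energy in the gas phase. On the next line, from B3LYP-D3(BJ)/def2-SVP to ωB97X-D/6-311+G(d,p)//B3LYP-D3(BJ)/def2-SVP the barrier, counted from the complex of the two partners, rises by 6.9 kcal/mol; both barriers are in electronic energy in the gas phase. And on the closing line, from B3LYP-D3(BJ)/def2-SVP to ωB97X-D/def2-SVP//B3LYP-D3(BJ)/def2-SVP the barrier, counted from the complex of the two partners, rises by 9.1 kcal/mol; both barriers are in electronic energy in the gas phase. M06-2X/def2-TZVP puts the barriers of this class too high, and here B3LYP-D3(BJ)/def2-SVP happens to be the better guide: in the gas phase it gives this step an electronic barrier of 10.3 kcal/mol above the complex of the two partners.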